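A: Start from the drawn structures. The methyl member is `[H]/[N:7]=[C:6]([O:9]C)/[C:3](C)=[CH:2]/N`, the hydroxy member `[H]/[N:7]=[C:6]([O:9]C)/[C:3](O)=[CH:2]/N`. The methoxy oxygen O9 sits on C6, which also carries the imine nitrogen N7. C2 bears an amino group and a hydrogen.

B: And the changed group?

A: It stands on C3, the carbon between C6 and C2. C3 takes on no new partner and gives none up. It is the neighbour of both carbons that do.

B: What has to happen?

A: C6-O9 breaks and C2-O9 forms, giving `C[O:9][CH:2](N)[C:3](C)=[C:6]=[NH:7]` or `C[O:9][CH:2](N)[C:3](O)=[C:6]=[NH:7]`. O9, C6, C3 and C2 make a ring of four atoms at the transition state, with N7 outside it.

B: What would one expect from the change of group?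

A: The forecaster reasoned that a hydroxy oxygen on the hinge carbon could feed its lone pair into the developing cumulated system. It thought that this would ease the electron deficiency at the carbon that the methoxy group leaves. The methyl group was thought to be only a weak donor. The forecaster expected the hydroxy member to have the lower barrier, and it expected the gap to stay limited since the donor sits on the hinge and not on a reacting terminus.

B: Convention before any energy, please.

A: For the energies, what follows is electronic energy at ωB97M-V/def2-TZVP on geometries from B3LYP-D3(BJ)/def2-SVP in the gas phase wherever nothing else is named, with each barrier counted from the minimum at the reactant end of the path. On the order of the two barriers: the blind forecast that the hydroxy member would have the lower barrier does not hold: the barrier in electronic energy above the minimum at the reactant end of the path at ωB97M-V/def2-TZVP//B3LYP-D3(BJ)/def2-SVP in the gas phase for the methyl member, 59.8 kcal/mol, is lower than that for the hydroxy member, 71.1 kcal/mol.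

B: How wide is the gap?

A: The blind forecast of 3.0 kcal/mol for the gap by which the hydroxy member would lie below the other, both barriers taken in electronic energy above the minimum at the reactant end of the path at ωB97M-V/def2-TZVP//B3LYP-D3(BJ)/def2-SVP in the gas phase, came out 14.3 kcal/mol too large. From one member to the other, the barrier in electronic energy above the minimum at the reactant end of the path at ωB97M-V/def2-TZVP//B3LYP-D3(BJ)/def2-SVP in the gas phase of the hydroxy member lies 11.3 kcal/mol above that of the methyl member.

B: Then the two transition states. Begin with the breaking bond.

A: In the optimised structures, C6-O9 at the transition state of the methyl member, 1.78 Å, is shorter than that bond at the transition state of the hydroxy member, 1.83 Å. Within the methyl member, C2-O9 at the transition state of the methyl member, 1.89 Å, is longer than C6-O9, 1.78 Å. Within the hydroxy member, C2-O9 at the transition state of the hydroxy member, 1.92 Å, is longer than C6-O9, 1.83 Å.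

B: How far have the bonds come?

A: A word on the measure: the bond orders are of Wiberg's kind, in the IAO basis, at B3LYP-D3(BJ)/def2-SVP. By that measure, the mean share of their change in bond order that the two forming and breaking bonds have made at the transition state of the methyl member, 49%, and that at the transition state of the hydroxy member, 51%, are about the same. As to position on the path, the transition state is central in both members.

B: How evenly do the bonds change?

A: Here the calculation finds that the synchronicity at the transition state of the methyl member, 0.91, is larger than that at the transition state of the hydroxy member, 0.83.

B: Where does each step end?

A: At the product end, the reaction energy in electronic energy between the minima at the two ends of the path at ωB97M-V/def2-TZVP//B3LYP-D3(BJ)/def2-SVP in the gas phase for the hydroxy member, 35.5 kcal/mol, is higher than that for the methyl member, 22.1 kcal/mol.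

B: What do the barriers look like at the level of the geometries?

A: The methyl member has a barrier of 57.4 kcal/mol in electronic energy above the minimum at the reactant end of the path at B3LYP-D3(BJ)/def2-SVP in the gas phase for the methyl member. The hydroxy member has a barrier of 68.4 kcal/mol in electronic energy above the minimum at the reactant end of the path at B3LYP-D3(BJ)/def2-SVP in the gas phase for the hydroxy member.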